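Notes to self on `C=[C:1](C)[O:8][CH2:9][NH2:2]>>[O:8]=[CH2:9].C=[C:1](C)[NH2:2]`. On seeing the structures, the forecaster thought of a four-centre exchange in which the propenyl group moves from oxygen to nitrogen. The forecaster pictured the linker carbon leaving with the oxygen as the carbonyl fragment.

What the drawing itself says. The reactant is `C=[C:1](C)[O:8][CH2:9][NH2:2]`. C1 carries a methyl group, a terminal methylene and O8. O8 is joined to C9, and C9 carries the amino nitrogen N2. On the product side stand `[CH2:9]=[O:8]` and `C=[C:1](C)[NH2:2]`. To get there, C1-N2 forms, C1-O8 breaks and C9-N2 breaks, while C9-O8 rises to a double bond. No hydrogen changes place. The reacting atoms C1, O8, C9 and N2 form a ring of four atoms at the transition state.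

Now the forecaster's reasoning, kept short. The forecaster argued that a square array of this kind should give poor orbital overlap for bond making and bond breaking in one go. It reasoned that the methyl group on C1 would steady positive character there as the carbon-oxygen bond stretches. The forecaster judged the amine a decent nucleophile, so it expected real bonding in the new carbon-nitrogen contact at the saddle point. It thought that the lone pair on O8 would push toward C9 and help nitrogen to depart. The forecaster concluded that two sigma bonds breaking inside a small ring should still be costly, and it expected these helping effects to take something off the cost. For the geometry, the forecaster expected both breaking bonds to be clearly stretched at the saddle point, and it guessed the same length for the two. The forecaster assumed that making and breaking would be in balance, so it expected a transition state in the middle of the path.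

Geometry before energy. I start with the bond from C1 to oxygen. In the optimised structures I find C1-O8 measuring 1.37 Å at the reactant end of the path and C1-O8 measuring 1.77 Å at the transition state. On that length, the forecast of 1.95 Å for C1-O8 was 0.18 Å too long.

Next the bond between the linker carbon and nitrogen. Here the computed structures have C9-N2 measuring 1.44 Å at the reactant end of the path and C9-N2 measuring 1.51 Å at the transition state. The forecast of 1.95 Å for C9-N2 was 0.44 Å too long.

The new bond is worth writing down too, for the full ring geometry. The saddle point shows C1-N2 measuring 1.71 Å, and the path ends with C1-N2 measuring 1.41 Å at the product end of the path. The saddle point has a single imaginary frequency of 630i cm-1. To see which atoms move in that mode: of the stretching of the three forming and breaking bonds in the imaginary mode, C1-N2 makes up 48%, of the stretching of the three forming and breaking bonds in the imaginary mode, C1-O8 makes up 47%, and of the stretching of the three forming and breaking bonds in the imaginary mode, C9-N2 makes up 5%.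

How much does the climb cost? Convention, said once for these notes: barriers are counted from the minimum at the reactant end of the path; unless something else is named they are given in electronic energy, in the gas phase, at M06-2X/def2-TZVP//B3LYP-D3(BJ)/def2-SVP. The calculation gives a barrier of 60.7 kcal/mol in electronic energy above the minimum at the reactant end of the path at M06-2X/def2-TZVP//B3LYP-D3(BJ)/def2-SVP in the gas phase. For the height, the blind forecast of 40.0 kcal/mol for the barrier in electronic energy above the minimum at the reactant end of the path at M06-2X/def2-TZVP//B3LYP-D3(BJ)/def2-SVP in the gas phase was 20.7 kcal/mol too low. For the whole step the computed value is a 9.3 kcal/mol reaction energy in electronic energy between the minima at the two ends of the path at M06-2X/def2-TZVP//B3LYP-D3(BJ)/def2-SVP in the gas phase.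

Then the electronic side of the saddle point. A word on terms: by bond order is meant the Wiberg bond order in the IAO basis, by charge the IAO charge, at B3LYP-D3(BJ)/def2-SVP. Going round the ring, there is a bond order of 0.65 for C1-N2 at the transition state, a bond order of 0.51 for C1-O8 and a bond order of 0.90 for C9-N2. The fourth side of the ring has a bond order of 1.09 for C9-O8. Among the breaking bonds, the bond order of C9-N2 at the transition state, 0.90, is larger than that of C1-O8, 0.51.

Charges, always reactant beside saddle point. Oxygen goes from O8 with a charge of -0.35 e at the reactant end of the path to O8 with a charge of -0.54 e at the transition state. Nitrogen goes from N2 with a charge of -0.55 e at the reactant end of the path to N2 with a charge of -0.31 e at the transition state.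

How far has each bond come? C1-N2 stands at 58% of its change in bond order. C1-O8 stands at 50% of its change in bond order. C9-N2 stands at 14% of its change in bond order. As for the sequence, along the path C9-N2 lags behind C1-N2, and along the path C9-N2 lags behind C1-O8. On the shape of the profile, the path has a single stage. On average the three forming and breaking bonds stand at 41% of their change in bond order at the transition state. Regarding where the saddle point lies on the path, the blind forecast that the transition state would be central holds: the transition state is central.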